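`C[N+:8](C)([O-:2])[CH2:9][C:5]#[C:7]C1CCCC1>>C[N:8](C)[O:2][C:7](C1CCCC1)=[C:5]=[CH2:9]`

`C[N+:8](C)([O-:2])[CH2:9][C:5]#[C:7]C1CC1>>C[N:8](C)[O:2][C:7](C1CC1)=[C:5]=[CH2:9]`

Each of the two reactions drawn here, read from left to right, is a [2,3] shift of propargylamine N-oxides to O-allenyl hydroxylamines.

The cyclopentyl member and the cyclopropyl member share the same reacting chain. N8 carries two methyl groups and a formal positive charge, and it is bonded to O2, which holds the formal negative charge. N8 is also bonded to the methylene carbon C9. C9 is joined to C5, one end of a carbon-carbon triple bond whose other end is C7. In both reactions the C7-O2 bond forms and the C9-N8 bond breaks, while O2 keeps its bond to N8. The C5-C9 bond rises to a double bond. The C7-C5 bond is drawn triple in each reactant and double in each product. The formal charges are gone from the products as drawn.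

One group is changed from one member to the other: a saturated carbon ring. The cyclopentyl member has five carbons in that ring, the cyclopropyl member three. This ring is attached directly to C7, an atom that gains a bond in the reaction.

Each product is an allene, with a terminal methylene at C9 and with the ring and O2 both on C7. O2 carries the dimethylamino nitrogen N8.

Electronic energy and the level B3LYP-D3(BJ)/def2-SVP apply to every barrier here; each structure is the one optimised in the gas phase, with the solvent model added by a single-point calculation; two barriers that lie 1.0 kcal/mol or less apart count as too close to call; a barrier means, for both members, the height above the reactant at its lowest located minimum.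

In the gas phase, the cyclopentyl member has a barrier of 13.1 kcal/mol and the cyclopropyl member one of 14.1 kcal/mol, a gap of 1.0 kcal/mol: too close to call.

In a conductor-like polarizable continuum model of acetonitrile the calculation gives 17.7 kcal/mol for the cyclopentyl member and 18.9 kcal/mol for the cyclopropyl member; between the two lies a gap of 1.2 kcal/mol, the cyclopentyl member being the lower.

The change from the gas phase to the conductor-like model of acetonitrile moves the cyclopentyl member's barrier by +4.6 kcal/mol and the cyclopropyl member's by +4.8 kcal/mol; the gap between the two, counted as the cyclopropyl member's barrier less the cyclopentyl member's, changes from +1.0 kcal/mol to +1.2 kcal/mol, by 0.2 kcal/mol.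

With 49 pairs of 39 reactions of this class counted, a barrier's move has a median size of 3.5 kcal/mol, a gap's move one of 0.3 kcal/mol, and eight of ten gaps move by no more than 0.7 kcal/mol; 18 of the pairs have a gap that is called in the gas phase: in the conductor-like model of acetonitrile the order is kept in 14 of these, turned round in none and too close to call in 4; this pair is among those counted.

With a further pair of the class in view, take the gap in the gas phase as the estimate of the gap in the conductor-like model of acetonitrile, usually to within 0.7 kcal/mol; against a gap's 0.3 kcal/mol, a barrier's own median move is 3.5 kcal/mol: twice as much or more; what is counted is what the change of medium does to a pair's gap, not the error of the continuum model.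

Here the gap moves by 0.2 kcal/mol, which is within the allowance of 0.7 kcal/mol; too close to call in the gas phase, the pair's order is called in the conductor-like model of acetonitrile: the cyclopentyl member has the lower barrier.

How often such an estimate holds was counted on some computed cases of the class; for further cases it may hold less often.

The gas-phase barriers are better taken from ωB97M-V/def2-TZVP, which on the same geometries gives 22.5 kcal/mol for the cyclopentyl member and 24.4 kcal/mol for the cyclopropyl member.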